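Read as drawn, `COC(=O)[C:1](=[CH2:6])[CH2:7][O:3][S@:2](=O)c1ccccc1>>COC(=O)[C:1]([CH2:6][S:2](=O)(c1ccccc1)=[O:3])=[CH2:7]` has a methyl ester group on C1, the central carbon of the allyl unit, and a phenyl ring on S2, the sulfur at the end of the chain.

The step drawn here, read from left to right, is a [2,3] rearrangement of an allyl sulfinate to an allyl sulfone.

Reactant and product are isomers, each a single neutral molecule. In the reactant, C1 stands in a double bond to the terminal methylene carbon C6 and in a single bond to the methylene carbon C7. C7 carries O3, and O3 is singly bonded to S2. Besides O3 and the phenyl ring, S2 bears a second oxygen, doubly bonded, and the drawing marks S2 as a stereocentre. C6-S2 forms, joining the terminal methylene directly to sulfur, and C7-O3 breaks, detaching the oxygen from carbon. At the saddle point S2, O3, C7, C1 and C6 form a ring of five atoms. C1-C7 rises to a double bond, C6-C1 drops to a single bond, and O3-S2 rises to a double bond. In the product, C6 is a methylene between C1 and S2, C7 is the terminal carbon of the new double bond, and S2 bears two doubly bonded oxygens, the phenyl ring and C6, with no stereocentre marked.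

Both barriers are electronic energies in the gas phase, counted from the reactant at its lowest located minimum, on geometries from B3LYP-D3(BJ)/def2-SVP. This step's barrier is 34.0 kcal/mol at B3LYP-D3(BJ)/def2-SVP and 26.9 kcal/mol at B3LYP-D3(BJ)/def2-TZVP: it moves by -7.1 kcal/mol. The median move among 98 steps of its class computed alike is -7.1 kcal/mol; eight of ten moves range from -7.8 kcal/mol to -6.1 kcal/mol: this step lies inside that span. The rule to carry over to a next step of this class computed alike: barrier at B3LYP-D3(BJ)/def2-SVP plus the class's median gives the barrier at B3LYP-D3(BJ)/def2-TZVP, within 1.0 kcal/mol for eight of ten or more of the steps counted. With nothing added this step's barriers at B3LYP-D3(BJ)/def2-SVP and at B3LYP-D3(BJ)/def2-TZVP lie 7.1 kcal/mol apart; the class's median added gives a sum of 26.9 kcal/mol, 0.0 kcal/mol away: within the allowance. This step is not among the 98 steps counted.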